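On the left of `[Cl:6][C:8][Cl:5].CC(C)[C:2]#[C:7]C(F)(F)F>>CC(C)[C:2]1=[C:7](C(F)(F)F)[C@:8]1([Cl:6])[Cl:5]`, the carbon C8 carries the two chlorine atoms Cl5 and Cl6, while the alkyne carbons C2 and C7 carry an isopropyl group and a trifluoromethyl group respectively.

The step drawn here, read from left to right, is an addition of a singlet carbene to an alkyne (a cyclopropene forms).

The carbene `[Cl:6][C:8][Cl:5]` is dichlorocarbene, a neutral molecule in which C8 has two bonds as drawn. The alkyne `CC(C)[C:2]#[C:7]C(F)(F)F` is an internal alkyne, and the two ends of its C2-C7 triple bond bear different groups. The product `CC(C)[C:2]1=[C:7](C(F)(F)F)[C:8]1([Cl:6])[Cl:5]` is one molecule, a cyclopropene with a three-membered ring. Two bonds are new on the product side, C8-C2 and C8-C7, and both end at the carbene carbon. As drawn, no bond between two atoms is gone: the triple bond C2-C7 of the alkyne stands as a double bond in the ring. The two new bonds differ as drawn: C8-C2 ends at the carbon bearing the isopropyl group, and C8-C7 ends at the carbon bearing the trifluoromethyl group. In the drawn product, C8 is the one ring carbon outside the double bond, and it has four single bonds.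

The class is one in which two molecules become one; everything here is at B3LYP-D3(BJ)/def2-SVP in the gas phase, the geometries and harmonic frequencies too; a reaction energy here is the product side's energy less the reactant side's, taken between the separate, relaxed molecules of the two sides; free energies are for ideal gases at 298.15 K, each species at 1 atm. A correction of +16.3 kcal/mol leads from this step's reaction energy of -73.4 kcal/mol in electronic energy to -57.1 kcal/mol in free energy. By itself the entropy term is +13.6 kcal/mol: of two molecules' translation and rotation only one molecule's is left in the product; the remaining +2.7 kcal/mol of the correction comes from zero-point energy and thermal enthalpy. Taking every class together, over 22,021 computed steps in which two molecules become one, none larger than 28 non-hydrogen atoms, the corrections have their median at +18.1 kcal/mol; +16.1 kcal/mol to +19.7 kcal/mol holds four in five; where no class is known, add 18.1 kcal/mol to the electronic reaction energy and keep a margin of 2.0 kcal/mol. The margin is too narrow for some kinds of joining, though, whose correction is only about 15 kcal/mol. Among 239 counted steps of this class the median correction is +16.0 kcal/mol; +15.2 kcal/mol to +16.9 kcal/mol holds four in five; this step lies inside that range. For a further step of the class: add 16.0 kcal/mol to its electronic reaction energy to obtain the one in free energy; margin 0.9 kcal/mol, that range's farthest reach from its median; both margins are on the correction between the two kinds of energy, neither on the level's own error. Worked on this step, the rule by the count of molecules gives -55.3 kcal/mol; computed: -57.1 kcal/mol; 1.8 kcal/mol apart, inside the count's margin of 2.0 kcal/mol. By the class's median, -73.4 kcal/mol plus 16.0 kcal/mol, the estimate for this step is -57.4 kcal/mol: a gap of 0.3 kcal/mol to the computed -57.1 kcal/mol, inside the class's margin of 0.9 kcal/mol; of the two the class's rule lands nearer.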